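`C[C:5]#[N+:2][CH2-:3].c1cncc([C:1]#[CH:9])c1>>C[C:5]1=[N:2][CH2:3][CH:9]=[C:1]1c1cccnc1`

`C[C:5]#[N+:2][CH2-:3].CC(C)(C)[C:1]#[CH:9]>>CC(C)(C)[C:1]1=[CH:9][CH2:3][N:2]=[C:5]1C`

The two reactions drawn here belong to one class: read from left to right, each is a 1,3-dipolar cycloaddition of a nitrile ylide to an alkyne.

The 3-pyridyl member and the tert-butyl member start from the same nitrile ylide, `[CH2-:3][N+:2]#[C:5]C`. It has a methyl group on C5, a triple bond from C5 to N2, and N2 joined to the methylene end, C3. As drawn, N2 carries a plus charge and C3 a minus charge. The partner in each member is a terminal alkyne, with a triple bond from C1 to C9 and one hydrogen on C9.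

The bond changes are common to both members. Two new bonds form, C5-C1 and C3-C9, and nothing is drawn as breaking. C1-C9 goes from a triple bond to a double bond, the carbon-nitrogen triple bond of the ylide is drawn as a double bond, and both formal charges are gone.

One group is changed, and it sits directly on C1, an atom that forms a new bond. In the 3-pyridyl member, C1 carries a pyridine ring, attached through the ring carbon at position three from the ring nitrogen. In the tert-butyl member, C1 carries a carbon with three methyl groups. Each product has a ring of five atoms, C5, N2, C3, C9 and C1: `CC1=NCC=C1c1cccnc1` for the 3-pyridyl member and `CC1=NCC=C1C(C)(C)C` for the tert-butyl member.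

At 1.0 kcal/mol or less a gap counts as too close to call; all barriers here are electronic energies in the gas phase; each structure is the one optimised at B3LYP-D3(BJ)/def2-SVP, whatever the level of its energy; the two barriers have the same kind of zero: the separated molecules.

At B3LYP-D3(BJ)/def2-SVP, the 3-pyridyl member has a barrier of 3.5 kcal/mol and the tert-butyl member one of 6.3 kcal/mol: the 3-pyridyl member has the lower barrier, by 2.8 kcal/mol.

At B3LYP-D3(BJ)/def2-TZVP the calculation gives 5.2 kcal/mol for the 3-pyridyl member and 8.0 kcal/mol for the tert-butyl member; the gap is 2.8 kcal/mol, and the lower barrier is the 3-pyridyl member's.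

The barriers move by +1.7 kcal/mol for the 3-pyridyl member and by +1.7 kcal/mol for the tert-butyl member between B3LYP-D3(BJ)/def2-SVP and B3LYP-D3(BJ)/def2-TZVP; the gap, the tert-butyl member's barrier less the 3-pyridyl member's, stays at +2.8 kcal/mol: unchanged to the tenth.

Over 242 counted pairs, made of 245 reactions of this class, by size, the median move is 1.6 kcal/mol for a barrier and 0.2 kcal/mol for a gap, and eight gaps of ten move by 0.6 kcal/mol or less; where the gap is called at B3LYP-D3(BJ)/def2-SVP, in 167 pairs, the order holds at B3LYP-D3(BJ)/def2-TZVP in 149, turns in none and is too close to call in 18; this pair is one of those counted.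

Should a further pair of this class come up, carry the gap over from B3LYP-D3(BJ)/def2-SVP to B3LYP-D3(BJ)/def2-TZVP unchanged and allow 0.6 kcal/mol, which covers eight cases of ten; a barrier by itself moves by 1.6 kcal/mol in the median, at least twice as far as a gap (0.2 kcal/mol); how true either level is lies outside these numbers.

The gap of this pair moves by 0.0 kcal/mol, which lies within the 0.6 kcal/mol that covers eight cases of ten; the pair's order holds: the 3-pyridyl member has the lower barrier at B3LYP-D3(BJ)/def2-SVP and at B3LYP-D3(BJ)/def2-TZVP.

How often such an estimate holds was counted on some computed cases of the class; for further cases it may hold less often.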